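The bonds to be made and broken stand between the labelled atoms of `[H]/N=[CH:9]/[N+:6]([N-:2]C)=[CH2:8]>>[H]/N=[CH:9]/[N:2](C)[N:6]=[CH2:8]`. The steps of one class all share one pattern of changing bonds between the same elements; in this step a carbon-nitrogen bond forms and a carbon-nitrogen bond breaks; the members are steps that start from one molecule, taken from two public data sets and computed anew. The sorting looks at the changing bonds and at which of them share an atom, at nothing beyond in the molecule; the members hold up to 9 non-hydrogen atoms. The reactant is an open chain of six non-hydrogen atoms with formal charges of opposite sign on two adjacent nitrogens. N6 carries the positive charge and has three neighbours: the methylene carbon C8, held by a double bond, the nitrogen N2, held by a single bond, and the carbon C9, also held by a single bond. N2 carries the negative charge and bears a methyl group besides N6. C9 is a methine carbon with one hydrogen, and a double bond joins it to an unlabelled imine nitrogen, which bears a hydrogen of its own. C8 carries two hydrogens, and neither N6 nor N2 bears any. The carbon-nitrogen bond that forms and the one that breaks share the atom C9, and their nitrogen ends, N2 and N6, are bonded to each other in the drawn reactant. C9 and its imine group pass from N6 to N2 in the same step: N2-C9 forms and C9-N6 breaks. In the product, again an open chain and free of formal charges, the new bond gives N2 three neighbours, the methyl group, N6 and C9, while N6 has two, N2 and C8. One level throughout, B3LYP-D3(BJ)/def2-SVP, geometries and harmonic frequencies included; 298.15 K, an ideal gas at 1 atm; in this class one molecule passes through the saddle point; each barrier is taken from the minimum at the reactant end of the path. The Gibbs free energy of activation is the electronic barrier plus the changes in zero-point energy and thermal enthalpy, plus the entropy term, which is minus the temperature times the change in entropy. A correction of -1.5 kcal/mol leads from this step's barrier of 36.4 kcal/mol in electronic energy to 34.9 kcal/mol in free energy. Over 49 counted steps of the class: a median correction of -1.8 kcal/mol, -3.2 kcal/mol to -1.0 kcal/mol for four in five; this step's correction lies inside that range. The rule to carry over: electronic barrier less 1.8 kcal/mol gives the barrier in free energy, within 1.4 kcal/mol for at least four in five counted steps. What the median correction gives here, 34.6 kcal/mol, misses the computed 34.9 kcal/mol by 0.3 kcal/mol: inside the margin.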